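Metal neighbours first, read straight off the step: `BrC1=C[C@@H]2[C@H](c3ccccc3)C[C@H]1[C@]1(CO1)[C:1]2=[O:3].[IrH+:4]1<-2<-3<-4<-5(<-[c]6([c-]2([c]3([c]5([c]64C)C)C)C)C)<-[NH2:7]CC[N:5]1S(=O)(=O)C>>BrC1=C[C@@H]2[C@H](c3ccccc3)C[C@H]1[C@]1(CO1)[C@@H:1]2[OH:3].[Ir+:4]1<-2<-3<-4<-5(<-[c]6([c]2(C)[c]5([c-]4(C)[c]36C)C)C)[N:5](S(C)(=O)=O)CC[NH:7]1`. The ligands of Ir4 at the start include pentamethylcyclopentadienyl and a mesylated ethylenediamine. An arrow marks a ligand atom that lends electrons to the metal, and neighbouring carbons with arrows are held side-on as one unit. The charges drawn on the metal and on its ring cancel, and the complex is neutral. Ir4 also holds the hydride H4, and N7 carries H7. OrbMol v2 (a neural network potential) supplied the structures and energies. The other partner is a ketone, with C1 in a bicyclic cage between a spiro epoxide and a bridgehead, and the cage also carries a bromine on its alkene and a phenyl group. The two molecules make up a single complex at the start and at the end. The step is the reduction of a carbonyl group by an iridium hydride and the amine bound beside it. In the drawing C1-H4 and O3-H7 form, and Ir4-H4 and N7-H7 break.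

The forecaster was given the drawing, the kind of step, the method and a note on the starting form, but no number. The forecaster reasoned that the methylated ring pushed electron density onto iridium, making the hydride a strong donor, while the sulfonyl group on N5 withdrew density and made H7 more acidic. From that the forecaster judged the step a concerted delivery outside the metal's inner sphere, with O3 first accepting a hydrogen bond from H7, then H4 moving to C1 as H7 moved on towards O3. The spiro epoxide seemed to activate the ketone by pulling electrons, and the cage added strain that pyramidalising C1 might relieve, all suggesting an early saddle point and a low barrier. Against that, the forecaster weighed the quaternary spiro centre and the bridgehead flanking C1, which had to crowd against the methylated ring. The starting hydrogen bond had to be partly given up, and in the gas phase only the contact between H7 and O3 eased the growing charge separation, leaving a modest barrier in the forecaster's view. The forecaster pictured hydride transfer as advanced but incomplete at the transition state, with H4 still far from C1 and the heavy metal keeping its hold on H4.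

Now the calculation, geometry first. At the saddle point the hydride lies nearer to carbon than to the metal but still bridges both, and the proton is on the move. At the saddle point C1-H4 is 1.25 Å, after the step 1.10 Å, and the guess for C1-H4 at the saddle point, 1.62 Å, lay 0.37 Å too long. Ir4-H4 is 1.60 Å before the step and 1.90 Å at the saddle, and for Ir4-H4 at the transition state the forecast came to 1.70 Å, 0.20 Å too short. The angle Ir4-H4-C1 is 151° at the saddle point. N7-H7 is 1.02 Å before the step and 1.09 Å at the transition state. After the step O3-H7 comes to 0.98 Å. No length is given for O3-H7 in the transition structure, where the method is less sure. Before the step O3-C1 is 1.21 Å, at the transition state 1.31 Å, after the step 1.41 Å. Ir4-N7 goes from 2.14 Å before the step to 2.11 Å at the transition state and to 2.00 Å after the step, while Ir4-N5 measures 2.10 Å in the transition structure, against 2.14 Å before the step and 2.01 Å after the step.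

On to the energies. OrbMol v2 was fitted to ωB97M-V/def2-TZVPD; a small network trained at that level on similar steps corrected the electronic energies. Zero-point energy is not part of the electronic energies, and a hydrogen moves in this step. Barriers count from the first minimum, in gas-phase electronic energy. This step has an activation barrier of 14.3 kcal/mol. The barrier starts from one arrangement and conformer of the partners, and a lower one may exist. The guess for the barrier, 10.0 kcal/mol, turned out 4.3 kcal/mol too low. The end minus the start is 0.4 kcal/mol, too little to call one the lower.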